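`C[C:1](=O)[NH:6]/[C:3](C)=[CH:5]\O`

A methyl group and a carbonyl oxygen sit on C1 in `C[C:1](=O)[NH:6]/[C:3](C)=[CH:5]\O>>[H]/[N:6]=[C:3](\C)[C@@H:5](O)[C:1](C)=O`, one hydrogen sits on N6, a methyl group sits on C3, and a hydrogen and a hydroxyl group sit on C5. What is called its class here: steps of two public data sets, computed anew, whose bonds form, break and change in order between the same elements and in the same pattern as this one's.

What is the molecule on the left? C1, its oxygen and N6 belong to an amide group, and C1 with its methyl group is an acetyl group on nitrogen. N6 is also bonded to C3, and C3 is joined to C5 by a double bond. The amide nitrogen therefore stands on one carbon of an alkene, and the hydroxyl group stands on the other, so the alkene is an enol. The molecule is an open chain and carries no formal charge.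

Which bonds change, and between which atoms? C1-C5 forms and N6-C1 breaks. N6-C3 rises to a double bond, and C3-C5 drops to a single bond. The acetyl group thus passes from nitrogen to C5. Both methyl groups, the hydroxyl group and the hydrogens stay on the atoms that carry them in the reactant.

What shape do the reacting atoms take at the saddle point? C1, N6, C3 and C5 form a ring of four atoms there.

What is new in the product, `[H]/[N:6]=[C:3](\C)[C@@H:5](O)[C:1](C)=O`? It is an imine with a hydrogen on N6, and it has a ketone at C1. C5 now bears four different groups: hydrogen, hydroxyl, acetyl and the imine carbon. It is a stereocentre, with the configuration as drawn.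

Counted from the minimum at the reactant end of the path: electronic energies, gas phase, geometries from B3LYP-D3(BJ)/def2-SVP throughout.

57.8 kcal/mol at M06-2X/def2-TZVP, 56.0 kcal/mol at ωB97M-V/def2-TZVP: this step's barrier moves by -1.8 kcal/mol between the two. For that change the class's median is -1.6 kcal/mol over 196 steps computed alike; eight of ten lie between -2.2 kcal/mol and 0.0 kcal/mol; this step lies inside that span. The barrier at M06-2X/def2-TZVP with the class's median added came within 1.6 kcal/mol of the barrier at ωB97M-V/def2-TZVP in eight of ten or more of these steps: allow for as much on a next step of the class. This step's own sum, 56.2 kcal/mol, misses its barrier at ωB97M-V/def2-TZVP by 0.2 kcal/mol: within the allowance; without the median added the miss is 1.8 kcal/mol; this step is one of the 196 steps counted.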